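Student: In `N#Cn1ccnc1N`, how does the cyano group get from the ring nitrogen onto the neighbouring carbon, and what does that move cost?

Tutor: Start with what the drawing shows. The reactant, with labels `N#[C:5][n:9]1[c:6](N)[n:2][cH:7][cH:8]1`, is a five-membered ring. The ring nitrogen N9 carries the cyano group through its carbon C5. On one side of N9 sits C6, which bears the amino group and is also joined to the other ring nitrogen, N2. On the other side of N9 sits C8, a ring carbon with one hydrogen, and next to it C7, also with one hydrogen, which closes the ring back to N2.

Now the product, `N#[C:5][CH:8]1[CH:7]=[N:2][C:6](N)=[N:9]1`. The cyano carbon C5 is attached to C8, which keeps its hydrogen and now has four single bonds. The bond C8-C5 forms, and N9-C5 breaks. The ring's double bonds are redrawn as well. C6-N9 rises to a double bond and C7-N2 rises to a double bond. C7-C8 drops to a single bond, and so does C6-N2. The amino group stays on C6 throughout, and the ring keeps its five atoms.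

That leaves several things open. How far apart are C5 and C8 where the bond changes begin, and what is the energy there? Where along the path does the transition state lie? Which of the two bonds to C5 has come further at that point? And how high is the barrier?

Two conventions before we walk along the path. For everything about bonding, bond orders are Wiberg bond orders in the IAO basis. For the energies, barriers are counted from the minimum at the reactant end of the path; unless something else is named they are given in electronic energy, in the gas phase, at B3LYP-D3(BJ)/def2-SVP.

Look at the migrating carbon C5 and its two partners, C8 and N9, near the reactant end of the path: at 1% of the stretch of the path in which the bonds change the electronic energy at B3LYP-D3(BJ)/def2-SVP in the gas phase is 26.0 kcal/mol above the minimum at the reactant end of the path, with C8-C5 at 2.10 Å (bond order 0.06), N9-C5 at 1.37 Å (1.09).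

Next, keep your eye on the same two distances and go to the top of the profile. As for its location, the transition state comes at 55% of the stretch of the path in which the bonds change. There the cyano carbon is held between both ring atoms: at 55% of the stretch of the path in which the bonds change the electronic energy at B3LYP-D3(BJ)/def2-SVP in the gas phase is 51.7 kcal/mol above the minimum at the reactant end of the path, with C8-C5 at 1.61 Å (bond order 0.65), N9-C5 at 1.54 Å (0.70). On the question of the two bonds to C5, at the transition state, N9-C5 is less advanced than C8-C5. As for the character of this point, judged by how far the bond changes have come, the transition state is central. You may also ask whether anything interrupts the migration on its way to the product; in the calculation, the path runs in one stage.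

That brings us to the cost. The shift of the cyano group has a barrier in electronic energy above the minimum at the reactant end of the path at B3LYP-D3(BJ)/def2-SVP in the gas phase that comes to 51.7 kcal/mol. With the energy taken again on the same geometries, the calculation finds a barrier in electronic energy above the minimum at the reactant end of the path at ωB97M-V/def2-TZVP//B3LYP-D3(BJ)/def2-SVP in the gas phase that comes to 51.9 kcal/mol.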